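The groups at the reacting atoms can be read off the drawn reaction, `CC(C)(C)[C@:2]1(C)[CH:3]=[CH:6][CH2:4]1>>CC(C)(C)/[C:2](C)=[CH:3]/[CH:6]=[CH2:4]`. As drawn, from left to right, this step is an electrocyclic ring opening of a cyclobutene. The reactant is a four-membered carbocycle whose ring atoms run C2, C3, C6, C4 and back to C2. C2 carries a methyl group and a tert-butyl group beside its two ring bonds; it bears no hydrogen and is a stereocentre as drawn. C4, the other end of the bond that breaks, is a methylene carbon with two hydrogens and no further group. C3 and C6 are joined by the ring's double bond, and each bears one hydrogen. All the carbon substituents of the ring therefore sit at C2.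

Four bonds among these labelled atoms change in this step. C2-C4, the single bond between the quaternary carbon and the methylene carbon, breaks. C2-C3 rises to a double bond, C6-C4 rises to a double bond, and C3-C6 drops to a single bond. No hydrogen moves, and the methyl and tert-butyl groups stay on C2. The product is an open-chain diene with a terminal methylene at C4, and C2 now bears its two groups on a carbon of a double bond, with no stereocentre left there. The drawn geometry at C2-C3 places the tert-butyl group trans to C6 and the methyl group cis to it.

Geometries from B3LYP-D3(BJ)/def2-SVP; on them electronic energies in the gas phase, barriers from the reactant at its lowest located minimum. Between M06-2X/def2-TZVP and ωB97M-V/def2-TZVP this step's barrier moves by +0.4 kcal/mol: from 38.7 kcal/mol to 39.1 kcal/mol. The 208 steps of its class computed alike show +0.3 kcal/mol in the median for that change, eight of ten between 0.0 kcal/mol and +0.9 kcal/mol: this step lies inside that span. Between M06-2X/def2-TZVP and ωB97M-V/def2-TZVP the class's median move is small, +0.3 kcal/mol: on a next step of this class computed alike it is the allowance that counts: 0.6 kcal/mol around the barrier at M06-2X/def2-TZVP with the median added, as in eight of ten or more of these steps. For this step the sum is 39.0 kcal/mol and the barrier at ωB97M-V/def2-TZVP 39.1 kcal/mol: 0.1 kcal/mol apart, within the allowance.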